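I start where the forecaster started. The forecaster pictured a single cyclic exchange, in which an alkynyl carbon and a hydrogen would pass from one molecule to the other. Let me set the atoms down myself. The reaction is `C#[C:7][CH:6](C)[OH:9].N=[C:8]=[O:4]>>C[CH:6]=[O:9].[H]/N=[C:8](/[OH:4])[C:7]#C`. To name the two molecules: partner A is `C#[C:7][CH:6](C)[OH:9]`, which bears H9, C6, C7 and O9, and partner B is `N=[C:8]=[O:4]`, which bears O4 and C8. In the alcohol, C6 carries a methyl group, the hydroxyl oxygen O9 and the alkynyl carbon C7. H9 sits on O9. In the other molecule C8 stands between a nitrogen and O4. The bond C7-C8 forms. The bond H9-O4 forms. The bond C6-C7 breaks. The bond O9-H9 breaks. I count the reacting atoms round: C6, C7, C8, O4, H9, O9. That is a ring of six atoms.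

Now the forecaster's reasoning, kept short. The forecaster thought that C7 could carry some carbanionic character as it swings across to C8. It reasoned that C8 would be strongly electrophilic and that O4 would take up the hydrogen readily, so that the two transfers could run side by side. The forecaster argued that cleaving a carbon-carbon single bond in a neutral closed-shell step should be costly. It reasoned that the linear alkyne and the linear partner would both have to bend to close the ring, so the barrier guessed was not a low one. The forecaster assumed a reaction with hardly any energy change or a mild release, so it expected a central transition state. The forecaster pictured the new carbon-carbon bond as still long there, and it pictured the hydrogen partway between the two oxygens.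

Geometry comes next in my list. At the carbon-carbon contact the optimised saddle point has a C7-C8 distance of 1.64 Å at the transition state. The forecast of 2.15 Å for C7-C8 is 0.51 Å longer than the calculated value. I move on to the hydrogen, where the same structure shows an H9-O4 distance of 1.33 Å. For this oxygen-hydrogen contact, the forecast of 1.25 Å for H9-O4 is 0.08 Å shorter than the calculated value and counts as a hit. The two bonds that are being given up stand at a C6-C7 distance of 1.86 Å and an O9-H9 distance of 1.09 Å.

How far has each bond come? One convention is needed here: by bond order is meant the Wiberg bond order in the IAO basis, by charge the IAO charge, at B3LYP-D3(BJ)/def2-SVP. On the carbon side, C7-C8 has made 71% of its change in bond order at the transition state, and C6-C7 has made 49% of its change in bond order. On the hydrogen side, H9-O4 has made 39% of its change in bond order, and O9-H9 has made 39% of its change in bond order. Over the set, the four forming and breaking bonds have made 50% of their change in bond order on average. As to where the saddle point lies on the path, the blind forecast that the transition state would be central holds: the saddle point is central.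

I leave the height of the climb for the end. A second convention goes ahead of it: the level is ωB97M-V/def2-TZVP//B3LYP-D3(BJ)/def2-SVP in the gas phase and the energies are given in electronic energy, unless something else is named; a barrier is counted from the separated molecules. The geometry level by itself yields a barrier in electronic energy above the separated molecules at B3LYP-D3(BJ)/def2-SVP in the gas phase that comes to 42.7 kcal/mol. With the single-point energy on that geometry, I arrive at a barrier in electronic energy above the separated molecules at ωB97M-V/def2-TZVP//B3LYP-D3(BJ)/def2-SVP in the gas phase that comes to 52.8 kcal/mol. Set against this number, the blind forecast of 36.0 kcal/mol for the barrier in electronic energy above the separated molecules at ωB97M-V/def2-TZVP//B3LYP-D3(BJ)/def2-SVP in the gas phase lies 16.8 kcal/mol under the calculated value.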